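`C[C:9](=[CH2:1])[CH-:5][N+:4](c1ccc(Cl)cc1)=[CH2:6]`

The methylene end C1 sits on C9, which also carries a methyl group, and C9 is bonded to C5, the carbon drawn with the formal negative charge. C5 is joined to N4, the formally positive nitrogen, which bears an aryl ring with a chlorine para to the nitrogen and a double bond to the second methylene end, C6. The reaction as drawn is `C[C:9](=[CH2:1])[CH-:5][N+:4](c1ccc(Cl)cc1)=[CH2:6]>>C[C:9]1=[CH:5][N:4](c2ccc(Cl)cc2)[CH2:6][CH2:1]1`. The step drawn here, read from left to right, is a 1,5-electrocyclisation of a C-vinyl azomethine ylide. The two methylene ends meet, and C6-C1 forms. N4-C6 drops to a single bond, C9-C1 drops to a single bond, and C5-C9 rises to a double bond. The product is a neutral five-membered ring with nitrogen in it.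

The saddle point and the minima on both sides were optimised at B3LYP-D3(BJ)/def2-SVP; every other level here is a single point on those structures. How high is the barrier at the level of the optimisation? What do the other levels give for this same saddle point, and how far do their numbers stand from the first? Read every energy as electronic energy at B3LYP-D3(BJ)/def2-SVP in the gas phase unless the sentence names something else, and every barrier as measured from the reactant at its lowest located minimum. The geometry's own level yields a barrier of 8.0 kcal/mol above the reactant at its lowest located minimum, in electronic energy at B3LYP-D3(BJ)/def2-SVP in the gas phase. A first single point on these structures returns a barrier of 7.6 kcal/mol above the reactant at its lowest located minimum, in electronic energy at B3LYP/6-31G(d)//B3LYP-D3(BJ)/def2-SVP in the gas phase. A second single point returns a barrier of 8.5 kcal/mol above the reactant at its lowest located minimum, in electronic energy at B3LYP/def2-SVP//B3LYP-D3(BJ)/def2-SVP in the gas phase. A third returns a barrier of 8.1 kcal/mol above the reactant at its lowest located minimum, in electronic energy at ωB97M-V/def2-TZVP//B3LYP-D3(BJ)/def2-SVP in the gas phase.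

Now the step as a whole, from reactant to product. The geometry's own level yields a reaction energy between the reactant and the product, each at its lowest located minimum, in electronic energy at B3LYP-D3(BJ)/def2-SVP in the gas phase that comes to -45.9 kcal/mol. The first single point returns a reaction energy between the reactant and the product, each at its lowest located minimum, in electronic energy at B3LYP/6-31G(d)//B3LYP-D3(BJ)/def2-SVP in the gas phase that comes to -47.5 kcal/mol. The second returns a reaction energy between the reactant and the product, each at its lowest located minimum, in electronic energy at B3LYP/def2-SVP//B3LYP-D3(BJ)/def2-SVP in the gas phase that comes to -46.2 kcal/mol. The third returns a reaction energy between the reactant and the product, each at its lowest located minimum, in electronic energy at ωB97M-V/def2-TZVP//B3LYP-D3(BJ)/def2-SVP in the gas phase that comes to -49.8 kcal/mol.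

How far does each barrier stand from the number at the level of the optimisation? Set against B3LYP-D3(BJ)/def2-SVP, B3LYP/6-31G(d)//B3LYP-D3(BJ)/def2-SVP moves the barrier, counted from the reactant at its lowest located minimum, by 0.4 kcal/mol, which counts as about the same, both in electronic energy in the gas phase. As for the dispersion term, at B3LYP-D3(BJ)/def2-SVP, in electronic energy, the D3(BJ) dispersion term moves the barrier, counted from the reactant at its lowest located minimum, by 0.5 kcal/mol, which counts as about the same. Set against B3LYP-D3(BJ)/def2-SVP, ωB97M-V/def2-TZVP//B3LYP-D3(BJ)/def2-SVP moves the barrier, counted from the reactant at its lowest located minimum, by 0.1 kcal/mol, which counts as about the same, both in electronic energy in the gas phase.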